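As drawn, the step runs `O=[N+]([O-])c1cccc([C@@H:7]2[CH2:6][CH:2]=[N:4]2)c1>>O=[N+]([O-])c1cccc(/[CH:7]=[N:4]\[CH:2]=[CH2:6])c1`. The step drawn here, read from left to right, is a four-electron ring opening of a 1-azetine.

Start with what hangs on the ring. The reactant, `O=[N+]([O-])c1cccc([C@@H:7]2[CH2:6][CH:2]=[N:4]2)c1`, has a four-membered ring of three carbons and one nitrogen. C7 is the only ring atom with a substituent: it bears one hydrogen and a phenyl ring, and that phenyl ring carries a nitro group meta to the bond to C7. C7 is also the one stereocentre of the molecule, with its configuration fixed in the drawing. On one side of C7 stands N4, which bears no hydrogen and no group of any kind. On the other side stands C6, a plain methylene. C2 stands between C6 and N4, carries a single hydrogen, and is joined to N4 by the one double bond of the ring.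

All four bonds of the ring take part. C6-C7 breaks, and it is the only bond that breaks. C6-C2 rises to a double bond. N4-C7 rises to a double bond. C2-N4 drops to a single bond. Nothing changes on the phenyl ring or the nitro group.

The product, `[CH2:6]=[CH:2]/[N:4]=[CH:7]\c1cccc([N+](=O)[O-])c1`, is an open chain with two double bonds joined through N4. C6 is now a terminal methylene end. C7 bears its hydrogen and the aryl group and is a stereocentre no longer. The aryl group and C2 are drawn on the same side of the new double bond at N4.

Counted from the reactant at its lowest located minimum: electronic energies, gas phase, geometries from B3LYP-D3(BJ)/def2-SVP throughout. -1.4 kcal/mol: by so much this step's barrier moves from B3LYP-D3(BJ)/def2-SVP, 34.9 kcal/mol, to B3LYP-D3(BJ)/def2-TZVP, 33.5 kcal/mol. Eight of ten of the 328 steps of its class computed alike show a move between -1.7 kcal/mol and -0.7 kcal/mol, with a median of -1.3 kcal/mol: this step lies inside that span. A next step of this class computed alike: its barrier at B3LYP-D3(BJ)/def2-SVP plus the class's median, give or take 0.6 kcal/mol, is what to expect at B3LYP-D3(BJ)/def2-TZVP: it held in eight of ten or more of these steps. This step's own sum, 33.6 kcal/mol, misses its barrier at B3LYP-D3(BJ)/def2-TZVP by 0.1 kcal/mol: within the allowance.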